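`COc1cc[c:1](-[c:6]2[n:9][o:5][c:3](=O)[o:4]2)cc1>>COc1cc[c:1]([N:9]=[C:6]=[O:4])cc1.O=[C:3]=[O:5]`

`COc1cccc[c:1]1-[c:6]1[n:9][o:5][c:3](=O)[o:4]1>>COc1cccc[c:1]1[N:9]=[C:6]=[O:4].O=[C:3]=[O:5]`

The two reactions drawn here belong to one class: read from left to right, each is a loss of carbon dioxide from a dioxazolone to an isocyanate (the Lossen type).

A single change separates the two structures: the position of the methoxy group on the aryl ring. Each reactant is an aryl-substituted dioxazolone, a five-membered heterocycle with an exocyclic carbonyl oxygen. The ring runs from C6 through N9, O5, C3 and O4 back to C6; the exocyclic oxygen stands on C3, and the aryl ring is joined to C6 through its carbon C1. The bonds that change as drawn are the same in the 4-methoxyphenyl member and the 2-methoxyphenyl member. C1-C6 breaks and C1-N9 forms: the aryl group passes from C6 to N9. N9-O5 breaks and C3-O4 breaks, and the ring opens. C1 is the aryl atom that gains one bond and loses another. In the 4-methoxyphenyl member, the methoxy group stands on the ring carbon opposite C1, three bonds from it. In the 2-methoxyphenyl member, it stands on a ring carbon bonded directly to C1, next to that reacting atom. Each reaction gives two products: an aryl isocyanate, with C1 on N9 and O4 on C6, and carbon dioxide, built from C3, its exocyclic oxygen and O5.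

Gaps of 1.0 kcal/mol or less are left uncalled; no structure is optimised anew for the other kind of energy: geometries and harmonic frequencies are those of B3LYP-D3(BJ)/def2-SVP; the barriers are told at B3LYP-D3(BJ)/def2-SVP, in the gas phase, all of them; either member's barrier starts from the reactant at its lowest located minimum; to get the zero-point-corrected energy, the harmonic vibrations' zero-point energy is added to the electronic energy.

The 4-methoxyphenyl member comes to a barrier of 41.5 kcal/mol in electronic energy, the 2-methoxyphenyl member to one of 39.2 kcal/mol, a gap of 2.3 kcal/mol with the 2-methoxyphenyl member as the lower.

The barriers in the zero-point-corrected energy are 38.3 kcal/mol for the 4-methoxyphenyl member and 36.1 kcal/mol for the 2-methoxyphenyl member; the 2-methoxyphenyl member's is the lower by 2.2 kcal/mol.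

The barriers move by -3.2 kcal/mol for the 4-methoxyphenyl member and by -3.1 kcal/mol for the 2-methoxyphenyl member between electronic energy and the zero-point-corrected energy; the gap between the two, counted as the 2-methoxyphenyl member's barrier less the 4-methoxyphenyl member's, changes from -2.3 kcal/mol to -2.2 kcal/mol, by 0.1 kcal/mol.

For the 269 pairs counted in this class, which 190 reactions make up, barriers move by 3.2 kcal/mol in the median, gaps by 0.1 kcal/mol, each taken without its sign; in eight of ten pairs the gap moves by 0.1 kcal/mol at most; counted over the 63 pairs whose gap is called in electronic energy: the same order in the zero-point-corrected energy in 55, the other order in none, too close to call in 8; this pair is one of those counted.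

For a further pair of this class, what the gap is in electronic energy serves as the estimate in the zero-point-corrected energy, and 0.1 kcal/mol is what eight of ten keep within; a barrier by itself moves by 3.2 kcal/mol in the median, at least twice as far as a gap (0.1 kcal/mol); the 0.1 kcal/mol comes from the spread of the gaps' moves and holds nothing of the error of the harmonic treatment.

The gap of this pair moves by 0.1 kcal/mol, which lies within the 0.1 kcal/mol of eight in ten; the pair's order holds: the 2-methoxyphenyl member has the lower barrier in electronic energy and in the zero-point-corrected energy.

How often such an estimate holds was counted on some computed cases of the class; for further cases it may hold less often.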